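Question: for `C[O:7][C:8][CH2:1]C1CCCC1>>C[O:7]/[CH:8]=[CH:1]\C1CCCC1`, how high is the barrier, and how far does that number differ from level to level?

As drawn, C8 bears the methoxy group through O7, and its only other bond runs to C1; it carries no hydrogen. C1 next to it bears H1, a second hydrogen and a cyclopentyl group. As drawn, from left to right, this step is a 1,2-shift of hydrogen in a singlet carbene. H1-C8 forms and H1-C1 breaks in the same step, and C1-C8 rises to a double bond. In the product the methoxy group and the cyclopentyl group stand at the two ends of that double bond, each beside one hydrogen.

What does it cost to carry H1 across to C8, what is the energy of the whole step, and how far do both numbers differ when only the level changes? The saddle point and the minima on both sides were optimised at B3LYP-D3(BJ)/def2-SVP; each other level below is a single point on those structures. The setting, unless another is named: electronic energy, B3LYP-D3(BJ)/def2-SVP, the gas phase, with a barrier measured from the reactant at its lowest located minimum.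

The passage of H1 from C1 to C8 meets a barrier that comes to 20.5 kcal/mol in electronic energy above the reactant at its lowest located minimum at B3LYP-D3(BJ)/def2-SVP in the gas phase. The whole step has a reaction energy that comes to -42.3 kcal/mol in electronic energy between the reactant and the product, each at its lowest located minimum at B3LYP-D3(BJ)/def2-SVP in the gas phase.

Now the basis set alone is exchanged, with B3LYP-D3(BJ)/6-31G(d) as a single point. The carbene carbon C8 takes up H1 over a barrier that comes to 23.0 kcal/mol in electronic energy above the reactant at its lowest located minimum at B3LYP-D3(BJ)/6-31G(d)//B3LYP-D3(BJ)/def2-SVP in the gas phase. From C1 and C8 as drawn to the product, the calculation arrives at a reaction energy that comes to -42.0 kcal/mol in electronic energy between the reactant and the product, each at its lowest located minimum at B3LYP-D3(BJ)/6-31G(d)//B3LYP-D3(BJ)/def2-SVP in the gas phase. Going from B3LYP-D3(BJ)/def2-SVP to B3LYP-D3(BJ)/6-31G(d)//B3LYP-D3(BJ)/def2-SVP, in electronic energy in the gas phase, raises the barrier, counted from the reactant at its lowest located minimum, by 2.5 kcal/mol.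

Two other functionals come with the basis set of the optimisation, PBE0-D3(BJ)/def2-SVP and ωB97X-D/def2-SVP. For the passage of H1, the former yields a barrier that comes to 18.7 kcal/mol in electronic energy above the reactant at its lowest located minimum at PBE0-D3(BJ)/def2-SVP//B3LYP-D3(BJ)/def2-SVP in the gas phase. The step then has a reaction energy that comes to -43.0 kcal/mol in electronic energy between the reactant and the product, each at its lowest located minimum at PBE0-D3(BJ)/def2-SVP//B3LYP-D3(BJ)/def2-SVP in the gas phase. Going from B3LYP-D3(BJ)/def2-SVP to PBE0-D3(BJ)/def2-SVP//B3LYP-D3(BJ)/def2-SVP, in electronic energy in the gas phase, lowers the barrier, counted from the reactant at its lowest located minimum, by 1.8 kcal/mol. The latter assigns the passage of H1 a barrier that comes to 20.7 kcal/mol in electronic energy above the reactant at its lowest located minimum at ωB97X-D/def2-SVP//B3LYP-D3(BJ)/def2-SVP in the gas phase. For the whole step it yields a reaction energy that comes to -41.1 kcal/mol in electronic energy between the reactant and the product, each at its lowest located minimum at ωB97X-D/def2-SVP//B3LYP-D3(BJ)/def2-SVP in the gas phase. Going from B3LYP-D3(BJ)/def2-SVP to ωB97X-D/def2-SVP//B3LYP-D3(BJ)/def2-SVP, in electronic energy in the gas phase, moves the barrier, counted from the reactant at its lowest located minimum, by 0.2 kcal/mol: the two values count as about the same.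

Two levels remain, and they share one basis set: M06-2X/def2-TZVP and ωB97M-V/def2-TZVP. The migration of H1 to C8 has here a barrier that comes to 20.7 kcal/mol in electronic energy above the reactant at its lowest located minimum at M06-2X/def2-TZVP//B3LYP-D3(BJ)/def2-SVP in the gas phase. The step as a whole comes with a reaction energy that comes to -41.5 kcal/mol in electronic energy between the reactant and the product, each at its lowest located minimum at M06-2X/def2-TZVP//B3LYP-D3(BJ)/def2-SVP in the gas phase. Going from B3LYP-D3(BJ)/def2-SVP to M06-2X/def2-TZVP//B3LYP-D3(BJ)/def2-SVP, in electronic energy in the gas phase, moves the barrier, counted from the reactant at its lowest located minimum, by 0.2 kcal/mol: the two values count as about the same. For the final level, the passage of H1 meets a barrier that comes to 21.5 kcal/mol in electronic energy above the reactant at its lowest located minimum at ωB97M-V/def2-TZVP//B3LYP-D3(BJ)/def2-SVP in the gas phase. The step from carbene to product has a reaction energy that comes to -38.9 kcal/mol in electronic energy between the reactant and the product, each at its lowest located minimum at ωB97M-V/def2-TZVP//B3LYP-D3(BJ)/def2-SVP in the gas phase. Going from B3LYP-D3(BJ)/def2-SVP to ωB97M-V/def2-TZVP//B3LYP-D3(BJ)/def2-SVP, in electronic energy in the gas phase, moves the barrier, counted from the reactant at its lowest located minimum, by 1.0 kcal/mol: the two values count as about the same.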